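Start with the ring in `O=[N+]([O-])c1cccc([C:1]2=[CH:3][C:5](=O)[CH2:4]2)c1`. It is a four-membered carbon ring. C1 carries the aryl group, a benzene ring with a nitro group in the meta position, and C1 is double-bonded to C3, which bears one hydrogen. Beside C3 stands C5, the ring carbonyl carbon, and C4 is the methylene that links C5 back to C1. The nitro group stays out on the benzene ring, away from the four ring atoms.

Now the other side of the arrow: `O=[N+]([O-])c1cccc([C:1]([CH:3]=[C:5]=O)=[CH2:4])c1`. The ring is gone and the aryl group is still on C1. C5-C4 breaks, and no new bond forms between separate atoms. C1-C4 rises to a double bond, which leaves C4 as a methylene end on C1. C3-C1 drops to a single bond, and C5-C3 rises to a double bond, with C5 still holding its oxygen.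

The step drawn here, read from left to right, is an electrocyclic ring opening of a cyclobutenone to a vinylketene.

Two things matter to me as someone who makes molecules. How high is the barrier to opening this ring? And how far does that number differ from one level of theory to another? The saddle point and the minima on both sides were optimised at B3LYP-D3(BJ)/def2-SVP, and each other level named below is a single point on those structures. The setting, unless another is named: electronic energy, B3LYP-D3(BJ)/def2-SVP, the gas phase; a barrier is measured from the reactant at its lowest located minimum.

At the geometry's own level, the ring opening has a barrier above the reactant at its lowest located minimum, in electronic energy at B3LYP-D3(BJ)/def2-SVP in the gas phase that comes to 25.1 kcal/mol. The two ends of the step are separated by a -0.5 kcal/mol reaction energy between the reactant and the product, each at its lowest located minimum, in electronic energy at B3LYP-D3(BJ)/def2-SVP in the gas phase.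

The next single point gives the ring opening a barrier above the reactant at its lowest located minimum, in electronic energy at B3LYP/def2-SVP//B3LYP-D3(BJ)/def2-SVP in the gas phase that comes to 25.8 kcal/mol. The two ends are separated by a 0.8 kcal/mol reaction energy between the reactant and the product, each at its lowest located minimum, in electronic energy at B3LYP/def2-SVP//B3LYP-D3(BJ)/def2-SVP in the gas phase. With B3LYP-D3(BJ)/def2-SVP as the reference, B3LYP/def2-SVP//B3LYP-D3(BJ)/def2-SVP moves the barrier, counted from the reactant at its lowest located minimum, by no more than 0.7 kcal/mol, which counts as about the same, in electronic energy in the gas phase.

Then, with a change of basis set, the opening has a barrier above the reactant at its lowest located minimum, in electronic energy at B3LYP-D3(BJ)/6-31G(d)//B3LYP-D3(BJ)/def2-SVP in the gas phase that comes to 25.6 kcal/mol. Its two ends are separated by a 0.9 kcal/mol reaction energy between the reactant and the product, each at its lowest located minimum, in electronic energy at B3LYP-D3(BJ)/6-31G(d)//B3LYP-D3(BJ)/def2-SVP in the gas phase. With B3LYP-D3(BJ)/def2-SVP as the reference, B3LYP-D3(BJ)/6-31G(d)//B3LYP-D3(BJ)/def2-SVP moves the barrier, counted from the reactant at its lowest located minimum, by no more than 0.5 kcal/mol, which counts as about the same, in electronic energy in the gas phase.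

The last single point, with both the functional and the basis set new, gives the ring opening a barrier above the reactant at its lowest located minimum, in electronic energy at ωB97M-V/def2-TZVP//B3LYP-D3(BJ)/def2-SVP in the gas phase that comes to 27.6 kcal/mol. Reactant and product are separated by a 0.4 kcal/mol reaction energy between the reactant and the product, each at its lowest located minimum, in electronic energy at ωB97M-V/def2-TZVP//B3LYP-D3(BJ)/def2-SVP in the gas phase. With B3LYP-D3(BJ)/def2-SVP as the reference, ωB97M-V/def2-TZVP//B3LYP-D3(BJ)/def2-SVP gives a barrier, counted from the reactant at its lowest located minimum, that is 2.5 kcal/mol higher, in electronic energy in the gas phase.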